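`[CH:3]#[N+:6][O-:1].FC(F)[C:8](C(F)(F)F)=[O:2]`

On the carbonyl carbon C8 of the ketone `FC(F)[C:8](C(F)(F)F)=[O:2]` sit a difluoromethyl group and a trifluoromethyl group, and its third neighbour is O2, joined to it by a double bond. On C3 of the nitrile oxide `[CH:3]#[N+:6][O-:1]` sits one hydrogen, and its other neighbour is N6, joined to it by a triple bond. The step as drawn is `[CH:3]#[N+:6][O-:1].FC(F)[C:8](C(F)(F)F)=[O:2]>>FC(F)[C@:8]1(C(F)(F)F)[O:1][N:6]=[CH:3][O:2]1`. The step drawn here, read from left to right, is a 1,3-dipolar cycloaddition of a nitrile oxide to a carbonyl group.

The nitrile oxide is an open chain of three heavy atoms, C3, N6 and O1, with a formal positive charge on N6 and a formal negative charge on O1. The difluoromethyl group carries a hydrogen on the carbon next to C8, and the trifluoromethyl group carries none. Two bonds form: C3-O2 joins the carbon end of the chain to the carbonyl oxygen, and O1-C8 joins the oxygen end of the chain to the carbonyl carbon. C3-N6 drops to a double bond. O2-C8 drops to a single bond. N6-O1 is drawn as a single bond on both sides of the arrow. At the saddle point the reacting atoms C3, N6, O1, C8 and O2 form a ring of five atoms.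

The product `FC(F)[C@@:8]1(C(F)(F)F)[O:2][CH:3]=[N:6][O:1]1` holds a new five-membered ring and no formal charges: C3 keeps its hydrogen and now bears O2, and C8 bears O1 and O2 beside its two fluorinated groups. With four different substituents, C8 is a stereocentre, and the product is drawn as a single enantiomer.

The geometries come from B3LYP-D3(BJ)/def2-SVP; the barriers, electronic energies in the gas phase, count from the separated molecules. From B3LYP-D3(BJ)/def2-SVP to B3LYP-D3(BJ)/def2-TZVP this step's barrier goes from 5.6 kcal/mol to 8.4 kcal/mol: by +2.8 kcal/mol. The class's own record, 47 steps computed alike: a median move of +2.7 kcal/mol, eight of ten from +1.5 kcal/mol to +3.6 kcal/mol: this step lies inside that span. A next step of this class computed alike: its barrier at B3LYP-D3(BJ)/def2-SVP plus the class's median, give or take 1.2 kcal/mol, is what to expect at B3LYP-D3(BJ)/def2-TZVP: it held in eight of ten or more of these steps. For this step too the sum came within the allowance: 8.3 kcal/mol, 0.1 kcal/mol from its barrier at B3LYP-D3(BJ)/def2-TZVP; taken as it is, the barrier at B3LYP-D3(BJ)/def2-SVP misses that at B3LYP-D3(BJ)/def2-TZVP by 2.8 kcal/mol; this step is one of the 47 steps counted.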